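Which bonds are made and broken in the step `C[C:8]1=[CH:1][CH2:3][C:9](c2cc(F)cc(F)c2)=[CH:5][CH2:4]1>>C[c:8]1[cH:1][cH:3][c:9](-c2cc(F)cc(F)c2)[cH:5][cH:4]1.[H][H]`? As drawn, from left to right, this step is a loss of dihydrogen from a cyclohexa-1,4-diene to an arene. One bond has to be made, H3-H4, the bond of the dihydrogen molecule, and two have to be broken, H3-C3 and C4-H4. The reactant has a six-membered carbon ring. Its two methylene carbons are C3, between C1 and C9, and C4, between C5 and C8; H3 sits on C3 and H4 on C4. Each of C3 and C4 in the reactant carries one further hydrogen beside H3 or H4. The two hydrogens that pair up stand on different ring carbons, with no bond between C3 and C4. C1 and C5 are ring carbons with one hydrogen each. C8 carries a methyl group, and C9 carries a phenyl ring with two fluorine atoms, both meta to the bond to C9. C8 and C9 stand opposite each other in the ring. The two ring double bonds of the reactant are C1-C8 and C5-C9, and C3-C1, C3-C9, C8-C4 and C4-C5 are single bonds there. In the arene, C3 and C4 each carry one hydrogen, and all six ring bonds are drawn alike. A solvent model enters by single points alone, on the geometries optimised in the gas phase; the zero of every barrier is the reactant at its lowest located minimum; one level serves throughout, B3LYP-D3(BJ)/def2-SVP, and the energies are electronic. This step's barrier is 46.5 kcal/mol in the gas phase and 46.2 kcal/mol in a conductor-like polarizable continuum model of acetonitrile: the change of medium shifts the barrier by -0.3 kcal/mol. Among the steps counted for the class, 117 in all, the same change of medium shifts the barrier by -0.3 kcal/mol in the median, and by -0.5 kcal/mol to -0.1 kcal/mol in eight of ten; this step is one of the counted; it lies within that span. Should a further step of the class come up, take 0.3 kcal/mol off the value in the gas phase, and the result estimates that step's barrier in the conductor-like model of acetonitrile; the margin that goes with the estimate is 0.2 kcal/mol (so far does the span reach from its median); no error of a continuum model is in that margin, only the spread of the shift; the margin of this class is larger than half of its median shift (0.2 kcal/mol against 0.3 kcal/mol): in eight of ten counted steps the barrier shifts the same way, by -0.5 kcal/mol at one end and -0.1 kcal/mol at the other. Put to this step, the rule gives 46.5 kcal/mol less 0.3 kcal/mol, or 46.2 kcal/mol: to the tenth the barrier computed in the conductor-like model of acetonitrile; without the 0.3 kcal/mol of the rule the gap is 0.3 kcal/mol.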